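On seeing `C[C:3](=[CH2:6])[C:2](F)=[CH2:7].COC(OC)[CH:4]=[O:5]>>COC(OC)[C@@H:4]1[CH2:7][C:2](F)=[C:3](C)[CH2:6][O:5]1`, the forecaster thought that the two new bonds should not form evenly. The step drawn here, read from left to right, is a hetero-Diels-Alder reaction of a diene with a heterodienophile. Partner A is `[CH2:6]=[C:3](C)[C:2](=[CH2:7])F`, which bears C2, C3, C6 and C7, and partner B is `COC([CH:4]=[O:5])OC`, which bears C4 and O5. In the drawing, C7 and C6 are the two methylene ends of partner A, with fluorine on C2 and a methyl group on C3. C4 is the aldehyde carbon of partner B, and it carries the dimethoxymethyl group. C7-C4 forms and C6-O5 forms, which closes the six-membered ring of the product, `COC(OC)[C@@H:4]1[CH2:7][C:2](F)=[C:3](C)[CH2:6][O:5]1`. C2-C3 rises to a double bond, while C7-C2, C3-C6 and C4-O5 each drop to a single bond.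

The forecaster reasoned that C4 should be the electrophilic end of the carbonyl group, with the neighbouring dimethoxymethyl group drawing electron density away from it. It reasoned that the fluorine on C2 would push electron density into C7. The forecaster judged that a carbonyl oxygen would be a poor partner for C6 until the carbon-carbon bond had largely committed. From this the forecaster concluded that C7-C4 should be the more advanced contact and that C6-O5 should stay distinctly longer. The forecaster argued that the climb would be costly because the carbonyl pi bond is strong and the enthalpy gain would be moderate. The dimethoxymethyl group was expected to ease that climb somewhat. The forecaster judged that the transition state would be central in overall progress despite the uneven bonds.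

The calculation can now speak to these points one at a time, beginning with the energies. The setting, unless another is named: enthalpy, ωB97M-V/def2-TZVP//B3LYP-D3(BJ)/def2-SVP, the gas phase, with a barrier measured from the separated molecules. Across the whole step, the calculation gives a -27.7 kcal/mol reaction energy between the separate, relaxed molecules of the two sides, in enthalpy at ωB97M-V/def2-TZVP//B3LYP-D3(BJ)/def2-SVP in the gas phase. For the climb itself, the functional and basis set can be varied on fixed structures: keeping the structures of the saddle point and of the minima on both sides as B3LYP-D3(BJ)/def2-SVP gave them, the barrier in enthalpy above the separated molecules in the gas phase is 16.1 kcal/mol at B3LYP-D3(BJ)/def2-SVP, 15.3 kcal/mol at B3LYP-D3(BJ)/6-31G(d), 20.6 kcal/mol at B3LYP-D3(BJ)/def2-TZVP, 21.7 kcal/mol at ωB97X-D/6-311+G(d,p) and 21.9 kcal/mol at ωB97M-V/def2-TZVP. The blind forecast of 27.0 kcal/mol for the barrier in enthalpy above the separated molecules at ωB97M-V/def2-TZVP//B3LYP-D3(BJ)/def2-SVP in the gas phase lies 5.1 kcal/mol over the calculated value.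

The geometry of the saddle point comes next. This structure carries a single imaginary frequency of 543i cm-1. The carbon-carbon contact there shows a C7-C4 distance of 1.98 Å at the transition state, and the product end has a C7-C4 distance of 1.53 Å at the product end of the path. The blind forecast of 2.08 Å for C7-C4 at the transition state is 0.10 Å longer than the calculated value and counts as a hit. The carbon-oxygen contact shows a C6-O5 distance of 2.12 Å, and the product end has a C6-O5 distance of 1.41 Å at the product end of the path. The blind forecast of 2.38 Å for C6-O5 at the transition state is 0.26 Å longer than the calculated value.

Distances alone leave open how far the electrons have moved, so bond orders and charges are the next thing to examine. The bond orders are of Wiberg's kind, in the IAO basis and the charges are IAO charges, at B3LYP-D3(BJ)/def2-SVP. Around the six reacting atoms, the saddle point has a C2-C3 bond order of 1.32 at the transition state, together with a C7-C2 bond order of 1.36 and a C3-C6 bond order of 1.50. The carbonyl group of partner B shows a C4-O5 bond order of 1.44. Between the partners, partner A has given up 0.24 e of charge at the transition state, and partner B has taken up 0.24 e of charge at the transition state. The oxygen atom carries a charge of -0.37 e on O5 at the reactant end of the path, and then a charge of -0.46 e on O5 at the transition state.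

The motion across the saddle point is also informative: C7-C4 makes up 72% of the stretching of the two forming bonds in the imaginary mode, and C6-O5 makes up 28% of the stretching of the two forming bonds in the imaginary mode. For the new bonds themselves, the calculation has a C7-C4 bond order of 0.50 at the transition state and a C6-O5 bond order of 0.31. C7-C4 has covered 50% of the way to its product bond order, and C6-O5 has covered 31% of the way to its product bond order. Along the path the bonds change in one stage, and the two forming bonds have made 41% of their change in bond order on average at the transition state. On the overall position of the saddle point, the blind forecast that the transition state would be central holds: this is a central transition state.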